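Problem. Take the step `C[O:6]/[C:4](C)=[N:7]/[CH3:2]>>C[O:6][CH3:2].C[C:4]#[N:7]`, in which one molecule gives an ether and a nitrile. How high is the barrier, and what is the reaction energy? The convention for the answer is this. The energies at ωB97X-D3/def2-TZVP are electronic energies in the gas phase, each side as the set optimised it, the molecules of a side together as one complex: the energies and the saddle point come from the data set of Grambow, Pattanaik and Green, which checked that the motion of the imaginary mode fits the bonds that change and reports no path followed down from the saddle point. Ours, at B3LYP-D3(BJ)/def2-SVP on the set's geometries, are the bond orders (Wiberg, IAO basis), the IAO charges and any energy named at that level.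

Solution. What has to be known at the outset is which bonds change. In the reactant, C4 bears a methyl group, the methoxy oxygen O6 and the doubly bonded N7, and N7 bears the methyl carbon C2. In the products C2 sits on O6. So O6-C2 forms, N7-C2 breaks and O6-C4 breaks. The four reacting atoms C2, N7, C4 and O6 make up a ring of four at the transition state.

What would one expect of such a saddle point? The forecaster reasoned that a methyl group handed between two heteroatoms inside a four-membered ring should be costly, with both partial bonds to C2 expected to be long and weak. It thought that the growing nitrile would assist the departure of O6, so that the barrier should stay below the cost of a homolysis. The forecaster pictured the new bond to oxygen as strongly stretched, and it expected O6-C4 to be lengthened only moderately.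

How high is the climb, then? The calculation gives a 100.1 kcal/mol barrier above the reactant. On the barrier: the blind forecast of 52.0 kcal/mol for the barrier was 48.1 kcal/mol too low. What does the other side of the saddle point look like in energy? The calculation gives a reaction energy of 12.1 kcal/mol. For the way back it gives an 88.0 kcal/mol reverse barrier above the products' complex.

Where do the atoms stand at the saddle point? The calculation finds O6-C2 at 1.92 Å and N7-C2 at 2.22 Å and O6-C4 at 1.52 Å at the transition state. On the bond to the methyl carbon: the forecast of 2.05 Å for O6-C2 was 0.13 Å too long, which counts as a hit. On the bond from oxygen to C4: the forecast of 1.80 Å for O6-C4 was 0.28 Å too long. How strong are the two breaking bonds there? By the computed bond orders, the bond order of N7-C2 at the transition state, 0.42, is smaller than that of O6-C4, 0.71. And how far has the change come overall? On the shares: the three forming and breaking bonds have made 45% of their change in bond order on average at the transition state, and the transition state is central.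

In short: a barrier of 100.1 kcal/mol above the reactant at ωB97X-D3/def2-TZVP; a reaction energy of 12.1 kcal/mol at ωB97X-D3/def2-TZVP.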